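`C[C@H:4]1[CH:7]=[C:3](c2cccc(F)c2)[CH2:8][C:1]1=[O:6]`

Keep your eye on two bonds, C4-C1 and C8-C1, as you read the reaction: `C[C@H:4]1[CH:7]=[C:3](c2cccc(F)c2)[CH2:8][C:1]1=[O:6]>>C/[CH:4]=[CH:7]/[C:3](c1cccc(F)c1)=[CH2:8].[C-:1]#[O+:6]`. The step drawn here, read from left to right, is a cheletropic loss of carbon monoxide from a cyclic ketone to a diene.

What is the reactant? It is a five-membered ring ketone: C1 carries the carbonyl oxygen O6 and is bonded to C4 and C8 within the ring, and C7 and C3 are joined by the ring's double bond. What sits at the reacting atoms? C4 carries a methyl group and one hydrogen and is a stereocentre, C8 is a methylene carbon, C7 bears one hydrogen, and C3 bears a fluorophenyl group with its fluorine in the meta position. Which bonds change? C4-C1 and C8-C1 break, and no new pair of atoms gets bonded. C4-C7 rises to a double bond, C3-C8 rises to a double bond, and C7-C3 drops to a single bond. The products are the diene, with the methyl group and C3 trans across C4-C7, and carbon monoxide, where C1-O6 is drawn triple, with a formal negative charge on C1 and a formal positive charge on O6.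

Every barrier is taken from the reactant at its lowest located minimum; barriers are told in electronic energy, at B3LYP-D3(BJ)/def2-SVP; the structures are the gas-phase ones throughout, and a solvent model is laid on them in single-point calculations. In the gas phase this step's barrier is 52.9 kcal/mol; in a conductor-like polarizable continuum model of toluene it is 54.1 kcal/mol; that makes a shift of +1.2 kcal/mol. Looking at all 453 counted steps of this class, the median of the shifts is +1.1 kcal/mol, and +0.6 kcal/mol to +1.4 kcal/mol is the span of eight in ten; this step, itself counted, lies within that span. As for a further step of this class, the class's rule gives that step's barrier in the conductor-like model of toluene as the one in the gas phase plus 1.1 kcal/mol; the margin on that is 0.5 kcal/mol (so far does the span reach from its median); the margin speaks of the shift alone and leaves open whether the continuum model is right. With this step's own numbers the rule reads 52.9 kcal/mol plus 1.1 kcal/mol, or 54.0 kcal/mol, while the conductor-like model of toluene gives 54.1 kcal/mol, a distance of 0.1 kcal/mol, inside the margin; with nothing added the gap would be 1.2 kcal/mol.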